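Notes on the frontier orbitals for `O=C(C(F)(F)F)[C:9]#[N+:2][S-:3].COC[C:4]#[N:5]>>COC[c:4]1[s:3][n:2][c:9](C(=O)C(F)(F)F)[n:5]1`. Who is who: partner A is `O=C([C:9]#[N+:2][S-:3])C(F)(F)F`, which bears N2, S3 and C9, and partner B is `COC[C:4]#[N:5]`, which bears C4 and N5. Partner A has the HOMO of partner A at -7.2 eV at B3LYP-D3(BJ)/def2-SVP and the LUMO of partner A at -3.6 eV at B3LYP-D3(BJ)/def2-SVP. Partner B has the HOMO of partner B at -8.0 eV at B3LYP-D3(BJ)/def2-SVP and the LUMO of partner B at 0.1 eV at B3LYP-D3(BJ)/def2-SVP. Which pairing of filled and empty orbital is the closer one? The gap from the HOMO of partner B to the LUMO of partner A at B3LYP-D3(BJ)/def2-SVP, 4.4 eV, is smaller than the gap from the HOMO of partner A to the LUMO of partner B at B3LYP-D3(BJ)/def2-SVP, 7.3 eV.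

Now the structures. The step drawn here, read from left to right, is a 1,3-dipolar cycloaddition of a nitrile sulfide to a nitrile. In partner A, C9 is bonded to N2, N2 is bonded to S3, and C9 also carries the carbonyl group with its trifluoromethyl group. In partner B, C4 carries the methoxymethyl group and is bonded to N5. Two bonds form, C9-N5 and S3-C4. The product `COCc1nc(C(=O)C(F)(F)F)ns1` holds a five-membered ring. Open questions: how long are the two new bonds at the transition state, how far has each come, and does charge pass from one partner to the other?

The saddle point has C9-N5 at 2.10 Å and S3-C4 at 2.67 Å at the transition state. For comparison, the product end has C9-N5 at 1.37 Å at the product end of the path and S3-C4 at 1.75 Å. For the progress of each bond, a note on terms: by bond order is meant the Wiberg bond order in the IAO basis, by charge the IAO charge, at B3LYP-D3(BJ)/def2-SVP. The new bonds show a C9-N5 bond order of 0.27 at the transition state and an S3-C4 bond order of 0.21. The two multiple bonds of the partners show a C9-N2 bond order of 2.12 and an N5-C4 bond order of 2.64. C9-N5 has covered 22% of the way to its product bond order, and S3-C4 has covered 18% of the way to its product bond order. C9-N5 and S3-C4 are about equally far along at the transition state. On average the two forming bonds stand at 20% of their change in bond order at the transition state, and this is an early transition state. The path runs in one stage. On the charge question, the calculation finds a net charge of 0.01 e on partner A at the transition state and a net charge of -0.01 e on partner B at the transition state.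

Next, the energies. Energies are given in free energy (low modes after Grimme, 1 atm) at ωB97M-V/def2-TZVP//B3LYP-D3(BJ)/def2-SVP in the gas phase, unless something else is named, and a barrier is counted from the complex of the two partners. How high is the climb? The step needs a 13.4 kcal/mol barrier in free energy (low modes after Grimme, 1 atm) above the complex of the two partners at ωB97M-V/def2-TZVP//B3LYP-D3(BJ)/def2-SVP in the gas phase. What does it cost to bend each partner into shape? The electronic distortion energy of partner B at B3LYP-D3(BJ)/def2-SVP in the gas phase, 4.1 kcal/mol, is smaller than that of partner A, 14.4 kcal/mol. Against that cost stands an electronic interaction energy of -16.5 kcal/mol between the two distorted partners at the transition state at B3LYP-D3(BJ)/def2-SVP in the gas phase. The 14.4 kcal/mol of electronic energy to distort partner A, the 4.1 kcal/mol of electronic energy to distort partner B and the electronic interaction energy of -16.5 kcal/mol between them add up to the barrier of 2.0 kcal/mol in electronic energy above the separated molecules at B3LYP-D3(BJ)/def2-SVP in the gas phase. Where does the step end? The path comes with a reaction energy of -51.8 kcal/mol in free energy (low modes after Grimme, 1 atm) between the minima at the two ends of the path at ωB97M-V/def2-TZVP//B3LYP-D3(BJ)/def2-SVP in the gas phase.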